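`C[C:9]1=[C:3](Oc2ccccc2)[CH2:7]O[CH2:4]1>>C[c:9]1[c:3](Oc2ccccc2)[cH:7]o[cH:4]1.[H][H]`

`C[C:9]1=[C:3](F)[CH2:7]O[CH2:4]1>>C[c:9]1[c:3](F)[cH:7]o[cH:4]1.[H][H]`

The two reactions shown share their class: either one, taken from left to right as drawn, is a loss of dihydrogen from a five-membered ring (a 1,4-elimination across the ring).

The phenoxy member carries a phenoxy group on C3 where the fluoro member carries a fluorine atom, and that is the single change between the two structures. On the left-hand side of each reaction stands one molecule, a five-membered ring of C3, C7, the ring oxygen, C4 and C9, with a double bond between C3 and C9 and a methyl group on C9; C7 and C4 are the two ring carbons bonded to the oxygen, and each bears two hydrogens. On the right-hand side stand two molecules: dihydrogen and a ring of the same five atoms in which C7 and C4 each bear one hydrogen. The bond changes are the same in both reactions. H7-H4 forms, and H7-C7 and C4-H4 break. C3-C9 drops to a single bond, and C7-C3 and C9-C4 each rise to a double bond. On both sides the changed group stands on C3, an atom of two of these bonds, C3-C9 and C7-C3. That places it next to C7, which bears H7 on the left-hand side. C4, which bears H4 there, stands further off, one atom beyond C9.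

Either member's reaction energy is a difference between the separate, relaxed molecules of the two sides: right-hand side less left-hand side; lower means further towards the negative; at 1.0 kcal/mol or less apart, two reaction energies are too close to call; the same structures, those optimised at B3LYP-D3(BJ)/def2-SVP, are used at both levels; only the level changes; the reaction energies stay electronic and in the gas phase. Taken at B3LYP-D3(BJ)/def2-SVP, the reaction energy is 15.5 kcal/mol in the phenoxy member's case and 17.0 kcal/mol in the fluoro member's, so that the phenoxy member lies 1.5 kcal/mol lower. At ωB97M-V/def2-TZVP the phenoxy member shows a reaction energy of 17.0 kcal/mol, the fluoro member one of 18.9 kcal/mol; the two differ by 1.9 kcal/mol, with the phenoxy member the lower. Subtracting the phenoxy member's reaction energy from the fluoro member's gives the energy of a formal exchange: the fluoro member's reaction forwards, the phenoxy member's backwards. From B3LYP-D3(BJ)/def2-SVP to ωB97M-V/def2-TZVP, +1.5 kcal/mol is the shift of the phenoxy member's reaction energy and +1.9 kcal/mol that of the fluoro member's; the difference between the two changes by 0.4 kcal/mol, from +1.5 kcal/mol to +1.9 kcal/mol. From 178 reactions of this class 213 pairs were formed and counted: one reaction energy shifts by 1.5 kcal/mol and a pair's difference by 0.1 kcal/mol (median sizes); in eight pairs out of ten the difference changes by 0.3 kcal/mol at most; of 88 pairs with a lower member at B3LYP-D3(BJ)/def2-SVP, that member is still the lower at ωB97M-V/def2-TZVP in 83, the other one in none, and the call is too close in 5; this pair is part of that count. Looking ahead to the next pair of this class, no correction is applied: the difference at B3LYP-D3(BJ)/def2-SVP is taken over at ωB97M-V/def2-TZVP, and eight times out of ten that misses by 0.3 kcal/mol or less; the ranking is kept in 83 of 88 ranked pairs; for a single reaction energy the median shift is 1.5 kcal/mol, two times the difference's 0.1 kcal/mol or more; the counts compare one setting with the other and give no verdict on either level. Held against that rule, this pair's difference changes by 0.4 kcal/mol, outside the rule's 0.3 kcal/mol; the phenoxy member stays the lower member, at B3LYP-D3(BJ)/def2-SVP and at ωB97M-V/def2-TZVP.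

How often such an estimate holds was counted on some computed cases of the class; for further cases it may hold less often.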